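The bonds we have to account for stand on the board in `FC(F)[C:2]#[N+:4][S-:8].C[C:1](C)=[CH:5]C=O>>C[C:1]1(C)[S:8][N:4]=[C:2](C(F)F)[C@H:5]1C=O`. C2-C5 and S8-C1 are the two new bonds, and both form in the same step. C5-C1 drops to a single bond. C2-N4 goes from the triple bond drawn on the left to the double bond drawn on the right. No bond breaks outright, so all we have to follow is two bonds being made and two losing bond order.

Let us take the partners one at a time. In `FC(F)[C:2]#[N+:4][S-:8]` we have a chain of three atoms, C2, N4 and S8. C2 carries the difluoromethyl group, N4 carries the formal positive charge, and S8 carries the formal negative charge. In `C[C:1](C)=[CH:5]C=O` C1 bears two methyl groups, and C5 bears a hydrogen and the aldehyde group. The drawn product `C[C:1]1(C)[S:8][N:4]=[C:2](C(F)F)[C@H:5]1C=O` has a ring of five atoms. Walking round it we pass S8, N4, C2, C5 and C1, and then come back to S8. The two methyl groups stay on C1, next to sulfur, and the aldehyde group stays on C5, next to the carbon with the difluoromethyl group.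

As drawn, from left to right, this step is a 1,3-dipolar cycloaddition of a nitrile sulfide to an alkene.

Now we have two things to ask of the calculation. Where along the path does the transition state lie? And do C2-C5 and S8-C1 change together, or one after the other?

We need our conventions on the board as well. For the energies, barriers are counted from the complex of the two partners; unless something else is named they are given in electronic energy, in the gas phase, at B3LYP-D3(BJ)/def2-SVP. For the bonds, by bond order is meant the Wiberg bond order in the IAO basis.

We follow the path from the reactant end and keep our eyes on two gaps, the one between C2 and C5 and the one between S8 and C1. Our first stop lies on the way up: at 24% of the stretch of the path in which the bonds change the electronic energy at B3LYP-D3(BJ)/def2-SVP in the gas phase is 12.0 kcal/mol above the complex of the two partners, with C2-C5 at 2.40 Å (bond order 0.13), S8-C1 at 2.83 Å (0.16).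

Next we look for the top of the profile, the saddle point that our first question asks about. The transition state comes at 38% of the stretch of the path in which the bonds change. Judged by how far the bond changes have come, the transition state is early. For that saddle point the calculation gives a barrier of 13.6 kcal/mol in electronic energy above the complex of the two partners at B3LYP-D3(BJ)/def2-SVP in the gas phase. Beside it stands a barrier of 15.0 kcal/mol in electronic energy above the complex of the two partners at ωB97M-V/def2-TZVP//B3LYP-D3(BJ)/def2-SVP in the gas phase.

Now the second question, and we stay at the saddle point for it, with the same two bonds in view. At the transition state, S8-C1 and C2-C5 are about equally far along. We can also mark on the board where each new bond passes the midpoint of its own change. C2-C5 reaches half of its change at 52% of the stretch of the path in which the bonds change, and S8-C1 reaches half of its change at 53% of that stretch. And how many stages does the path have? The path runs in one stage.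

Past the saddle point we look again at the same two gaps, now on the other side of the top, and there we find that at 51% of the stretch of the path in which the bonds change the electronic energy at B3LYP-D3(BJ)/def2-SVP in the gas phase is 11.3 kcal/mol above the complex of the two partners, with C2-C5 at 2.04 Å (bond order 0.48), S8-C1 at 2.60 Å (0.44).

The point at 51% of that stretch is not the path's end: its energy stands 41.0 kcal/mol above the minimum at the product end of the path. The calculation finds a reaction energy of -29.7 kcal/mol in electronic energy between the minima at the two ends of the path at B3LYP-D3(BJ)/def2-SVP in the gas phase. For steps much like this one the more reliable ωB97M-V/def2-TZVP puts the reaction energy about 11 kcal/mol lower than B3LYP-D3(BJ)/def2-SVP does, which would make it about -41 kcal/mol for this step.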